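The bonds at stake appear in the step `CCc1c([CH:6]=[O:3])[nH]c(C(=O)OCc2ccccc2)c1C.[IrH+:5]<-1<-2<-3<-4<-5(<-[cH]6[cH]1[cH]2[cH-]4[cH]63)[O:7]CC[NH:4]5C>>CCc1c([CH2:6][OH:3])[nH]c(C(=O)OCc2ccccc2)c1C.[Ir+:5]<-1<-2<-3<-45(<-[cH]6[cH]4[cH]3[cH]1[cH-]26)[O:7]CC[N:4]5C`. As drawn, C6-H5 and O3-H4 form, and Ir5-H5 and N4-H4 break. C6 is the formyl carbon on a pyrrole ring that also carries an ethyl group, a methyl group and a benzyl ester, and O3 is the formyl oxygen. What happens here is the reduction of a carbonyl group by an iridium hydride and the amine bound beside it. Arrows in the drawing mark ligand atoms that lend electrons to the metal, and arrows from neighbouring carbons stand together for one side-on hold. The structures and energies were taken from a neural network potential, OrbMol v2. The ligands of Ir5 at the start include cyclopentadienyl and an amino alkoxide. Ir5, O7 and N4 belong to a chelate ring completed by an ethylene bridge, N4 carries a methyl group beside H4, and H5 sits on Ir5. The drawn end shows a hydroxymethyl group on the pyrrole and an iridium centre held by the cyclopentadienyl ring, O7 and N4. The pyrrole nitrogen keeps its own hydrogen, and the benzyl ester stays as drawn. The whole is neutral, as the charges drawn on the metal and on its ring cancel. At the start and at the end the two drawn molecules form a single complex.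

The drawing leaves several matters open. How do the partners lie against each other? In the arrangement computed, the aromatic ring on C6 points away from the ring ligand of Ir5. Do both hydrogens move at once? Before the step Ir5-H5 is 1.59 Å, at the transition state 1.93 Å, and N4-H4 goes from 1.02 Å before the step to 1.19 Å at the transition state. C6-H5 passes from 1.21 Å at the transition state to 1.10 Å after the step. The hydride still bridges metal and carbon at the saddle point, nearer to carbon, while the proton is on the move. What line do the travelling hydrogens follow? At the saddle point the angle Ir5-H5-C6 comes to 151°, and the angle N4-H4-O3 is 170° in the transition structure. No length is given for O3-H4 at the saddle point, where the method is less certain. After the step O3-H4 reads 0.97 Å. What becomes of the formyl link and of the chelate around the metal? Before the step O3-C6 is 1.22 Å, at the saddle point 1.34 Å, after the step 1.42 Å. Ir5-N4 moves from 2.15 Å through 2.08 Å in the transition state to 1.93 Å, and before the step Ir5-O7 is 2.05 Å, at the saddle point 1.99 Å, after the step 1.96 Å.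

What does the passage cost in energy? OrbMol v2 was fitted to ωB97M-V/def2-TZVPD; a small network trained at that level on similar steps corrected the electronic energies. Zero-point energy is left out of the electronic energies, and a hydrogen moves in this step. Barriers count from the first minimum, as gas-phase electronic energy. The saddle point stands at a barrier of 20.6 kcal/mol. The barrier starts from one conformer and arrangement of the partners, and a lower one may exist. The second minimum sits 2.0 kcal/mol above the first, and the alcohol complex faces a barrier that comes to 18.6 kcal/mol for the way back.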